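Reactant end of the path, note to self: two separate molecules, with no bond yet between them. Written out, with labels on the reacting atoms, the step is `CC[N:4]=[N+:5]=[N-:8].C[C:1]#[C:3]c1ccccn1>>CC[n:4]1[n:5][n:8][c:1](C)[c:3]1-c1ccccn1`.

As drawn, from left to right, this step is a 1,3-dipolar cycloaddition of an azide to an alkyne.

Start with the azide, `CC[N:4]=[N+:5]=[N-:8]`. The ethyl group hangs on N4, N5 is the central nitrogen with the formal plus charge, and N8 is the terminal nitrogen with the formal minus charge. As drawn, N4 is double-bonded to N5, and N5 to N8. Then the alkyne, `C[C:1]#[C:3]c1ccccn1`. C1 carries a methyl group and C3 carries the pyridine ring, attached through the ring carbon next to the ring nitrogen. C1 and C3 are joined by a triple bond.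

Now the right-hand side, `CC[n:4]1[n:5][n:8][c:1](C)[c:3]1-c1ccccn1`. The product as drawn has a five-membered ring with three nitrogens and two carbons in it, and the ethyl group, the methyl group and the pyridine ring stand on that ring as substituents. Keep the placement straight: N4 is bonded to C3, and N8 is bonded to C1. The ethyl-bearing nitrogen therefore sits beside the carbon with the pyridine ring, and the methyl-bearing carbon is bonded to the terminal nitrogen of the old azide. Two bonds form, N4-C3 and N8-C1.

Ground rules for everything below. What follows is electronic energy at B3LYP-D3(BJ)/def2-SVP in the gas phase wherever nothing else is named, with each barrier counted from the complex of the two partners. The bond orders are of Wiberg's kind, in the IAO basis.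

Now the path. Watch N4 against C3, and N8 against C1, the two atom pairs that the new bonds join. 26% into the stretch of the path in which the bonds change, the electronic energy at B3LYP-D3(BJ)/def2-SVP in the gas phase stands at 20.3 kcal/mol above the complex of the two partners; N4-C3 is 2.25 Å long (bond order 0.22), N8-C1 is 2.20 Å long (0.25).

Where does the transition state lie? The transition state comes at 30% of the stretch of the path in which the bonds change.

How high is that saddle point? As computed, the transition state carries a barrier in electronic energy above the complex of the two partners at B3LYP-D3(BJ)/def2-SVP in the gas phase that comes to 20.4 kcal/mol, and right beside it comes a barrier in electronic energy above the complex of the two partners at ωB97M-V/def2-TZVP//B3LYP-D3(BJ)/def2-SVP in the gas phase that comes to 24.1 kcal/mol.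

How far have the bond changes come there? Judged by how far the bond changes have come at the transition state, 21% on average (under 40% early, over 60% late), the transition state is early; the per cent of the stretch says where it lies on the way, which is another measure. The path runs in one stage.

Next stop: C3 and C1 again, each with its nitrogen. 97% into the stretch of the path in which the bonds change, the electronic energy at B3LYP-D3(BJ)/def2-SVP in the gas phase stands at 47.8 kcal/mol below the complex of the two partners; N4-C3 is 1.48 Å long (bond order 1.14), N8-C1 is 1.39 Å long (1.28). At 97% of that stretch the path is not yet at its end: the energy there lies 20.9 kcal/mol above the minimum at the product end of the path. The calculation gives a reaction energy in electronic energy between the minima at the two ends of the path at B3LYP-D3(BJ)/def2-SVP in the gas phase that comes to -68.7 kcal/mol.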